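The one bond that has to be made in `Clc1ccc([C:1]#[N+:8][CH-:5][C:2](C2CC2)=[O:6])cc1>>Clc1ccc(-[c:1]2[o:6][c:2](C3CC3)[cH:5][n:8]2)cc1` is C1-O6, and as drawn none breaks. In the reactant `[O:6]=[C:2]([CH-:5][N+:8]#[C:1]c1ccc(Cl)cc1)C1CC1`, C1 carries the chlorinated benzene ring and is triply bonded to N8, which bears the positive formal charge. N8 is joined to C5, which bears the negative formal charge, and C5 is joined to C2. C2 carries the cyclopropyl group and is doubly bonded to O6. The product `Clc1ccc(-[c:1]2[n:8][cH:5][c:2](C3CC3)[o:6]2)cc1` holds a five-membered ring with one oxygen and one nitrogen. On the way there, C2-O6 drops to a single bond, C1-N8 drops to a double bond, and C5-C2 gains double-bond character. As drawn, from left to right, this step is a ring closure of a C-acyl nitrile ylide to an oxazole. How high is the saddle point between these two structures? And how far does that height move from one kind of energy to the next?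

To begin, unless something else is named, an energy here is an electronic energy at ωB97M-V/def2-TZVP on geometries from B3LYP-D3(BJ)/def2-SVP in the gas phase and a barrier is counted from the reactant at its lowest located minimum. On this footing the calculation gives a barrier of 0.6 kcal/mol at ωB97M-V/def2-TZVP//B3LYP-D3(BJ)/def2-SVP in the gas phase, in electronic energy, above the reactant at its lowest located minimum. The next term is zero-point energy, and with it the saddle point stands at a barrier of 0.5 kcal/mol at ωB97M-V/def2-TZVP//B3LYP-D3(BJ)/def2-SVP in the gas phase, in electronic energy with zero-point energy, above the reactant at its lowest located minimum. Enthalpy comes next, and the same saddle point now has a barrier of -0.1 kcal/mol at ωB97M-V/def2-TZVP//B3LYP-D3(BJ)/def2-SVP in the gas phase, in enthalpy, above the reactant at its lowest located minimum. Free energy, with every mode treated harmonically, brings a barrier of 2.0 kcal/mol at ωB97M-V/def2-TZVP//B3LYP-D3(BJ)/def2-SVP in the gas phase, in free energy (harmonic, 1 atm), above the reactant at its lowest located minimum. On the geometry level, the barrier, counted from the reactant at its lowest located minimum, rises by 1.4 kcal/mol when free energy (harmonic, 1 atm) takes the place of electronic energy at B3LYP-D3(BJ)/def2-SVP in the gas phase. With the low modes treated after Grimme, the computed value is a barrier of 1.4 kcal/mol at ωB97M-V/def2-TZVP//B3LYP-D3(BJ)/def2-SVP in the gas phase, in free energy (low modes after Grimme, 1 atm), above the reactant at its lowest located minimum. On the geometry level again, the barrier, counted from the reactant at its lowest located minimum, moves by 0.8 kcal/mol when free energy (low modes after Grimme, 1 atm) takes the place of electronic energy at B3LYP-D3(BJ)/def2-SVP in the gas phase: the two values count as about the same.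

The standard state of a dissolved species is the reference concentration at which its free energy is counted, in place of the reference pressure used for a gas. With that reference, the harmonic treatment gives a barrier of 2.0 kcal/mol at ωB97M-V/def2-TZVP//B3LYP-D3(BJ)/def2-SVP in the gas phase, in free energy (harmonic, 1 M), above the reactant at its lowest located minimum. The treatment of the low modes gives a barrier of 1.4 kcal/mol at ωB97M-V/def2-TZVP//B3LYP-D3(BJ)/def2-SVP in the gas phase, in free energy (low modes after Grimme, 1 M), above the reactant at its lowest located minimum.

Each of these values belongs to one and the same saddle point. Now for where the step leads. The step has a -46.8 kcal/mol reaction energy at ωB97M-V/def2-TZVP//B3LYP-D3(BJ)/def2-SVP in the gas phase, in electronic energy, between the minima at the two ends of the path. The geometry level has a -38.6 kcal/mol reaction energy at B3LYP-D3(BJ)/def2-SVP in the gas phase, in electronic energy, between the minima at the two ends of the path.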